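`[CH:9]#[N+:7][CH2-:8].CCOC(=O)[CH:6]=[C:3](C)C>>CCOC(=O)[C@H:6]1[CH2:8][N:7]=[CH:9][C:3]1(C)C`

`C[C:9]#[N+:7][CH2-:8].CCOC(=O)[CH:6]=[C:3](C)C>>CCOC(=O)[C@@H:6]1[CH2:8][N:7]=[C:9](C)[C:3]1(C)C`

The pair shown is made of two reactions of a single class: from left to right as drawn, a 1,3-dipolar cycloaddition of a nitrile ylide to an alkene each time.

The single change between the two structures stands on C9: the hydrogen member has a hydrogen atom there, the methyl member a methyl group. On the left-hand side of each reaction stand two molecules. One is the nitrile ylide, with C9 triply bonded to N7, N7 bonded to C8, a positive formal charge on N7 and a negative one on C8. The other is an alkene with a double bond C3-C6, an ethyl ester group on C6 and two methyl groups on C3. On the right-hand side of each reaction stands one molecule, a five-membered ring with one nitrogen atom in it. For both members, the right-hand side has two bonds that the left-hand side lacks: C9-C3 forms and C8-C6 forms. C3-C6 drops to a single bond, N7 is joined to C9 by a double bond in place of the triple bond, and the formal charges on N7 and C8 are gone. The changed group sits on C9 on both sides, directly on an atom whose bonds change: in the ring, C9 lies between N7 and C3.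

A reaction energy is, for both members, the difference between the separate, relaxed molecules of the two sides, left-hand side subtracted from right-hand side; neither the kind of energy nor the level changes: each number is an electronic reaction energy at B3LYP-D3(BJ)/def2-SVP; the same structures, those optimised in the gas phase, are used in both media; lower means more negative or less positive, and a lower member is named only where the two differ by more than 1.0 kcal/mol.

In the gas phase the hydrogen member shows a reaction energy of -66.2 kcal/mol, the methyl member one of -67.6 kcal/mol; the difference comes to 1.4 kcal/mol, and the lower value belongs to the methyl member.

Taken in a conductor-like polarizable continuum model of acetonitrile, the reaction energy is -65.7 kcal/mol in the hydrogen member's case and -67.7 kcal/mol in the methyl member's; the methyl member's reaction energy is the lower of the two, by 2.0 kcal/mol.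

The methyl member's reaction energy less the hydrogen member's equals the energy of an exchange on paper, in which the methyl member's reaction runs forwards and the hydrogen member's backwards.

Between the gas phase and the conductor-like model of acetonitrile the shifts in reaction energy are +0.5 kcal/mol for the hydrogen member, -0.1 kcal/mol for the methyl member; with its sign, the difference is -1.4 kcal/mol before and -2.0 kcal/mol after the change, 0.6 kcal/mol apart.

In this class, where 149 pairs of 176 reactions are counted, the median sizes are 0.5 kcal/mol for the shift of a reaction energy and 0.4 kcal/mol for the change of a difference; in eight pairs out of ten the change stays at 0.6 kcal/mol or less; a lower member is named in the gas phase in 115 pairs; in the conductor-like model of acetonitrile that member stays lower in 111, gives way in none, and the call is too close in 4; this pair is part of that count.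

In the case of one more pair from this class, no correction is applied: the difference in the gas phase is taken over in the conductor-like model of acetonitrile, and eight times out of ten that misses by 0.6 kcal/mol or less; in 111 of the 115 ranked pairs the lower member stays the same; for a single reaction energy the median shift is 0.5 kcal/mol, above the difference's 0.4 kcal/mol yet under two times that; whether the continuum model is right in itself, these counts do not say.

For this pair the rule is off by 0.6 kcal/mol, a miss within the 0.6 kcal/mol that covers eight pairs in ten; and the methyl member keeps the lower reaction energy from the gas phase to the conductor-like model of acetonitrile.

How often such an estimate holds was counted on some computed cases of the class; for further cases it may hold less often.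

With the geometries unchanged, a better level, ωB97M-V/def2-TZVP, gives gas-phase reaction energies of -73.7 kcal/mol for the hydrogen member and -75.8 kcal/mol for the methyl member.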